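A: On seeing `C=C(C)CCC(N)(O)ON`, the forecaster thought of a group transfer around a ring of reacting atoms. Here is the labelled reaction: `C[C:2](C[CH2:9][C:5](N)(ON)[OH:1])=[CH2:6]>>NO[C:5](N)=[O:1].C[C:2]1([CH3:6])C[CH2:9]1`.

B: Let me read the drawing before we go on. In the reactant O1 carries H1 and sits on C5, which also bears an amino group, an aminooxy group and C9. One methylene stands between C9 and C2. In the products, `NOC(N)=O` and `CC1(C)CC1`, what has changed?

A: C6-H1 forms and C2-C9 forms. H1-O1 breaks and C9-C5 breaks. C5-O1 rises to a double bond, and C2-C6 drops to a single bond. C2 and C9 have one methylene between them, so a three-membered ring closes in the hydrocarbon product.

B: And how did the forecaster get from there to a barrier?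

A: The forecaster reasoned that the two nitrogen-bearing groups on C5 would support the developing carbonyl group, and it reasoned that this should ease the carbon-carbon cleavage. The forecaster argued that the methyl group on C2 would help with positive character there. Against that, it reasoned that closing a three-membered ring would be costly. The forecaster pictured the migrating carbon bridging two centres with poor orbital alignment. It therefore expected a barrier above that of a retro-ene fragmentation in which only hydrogen is transferred.

B: What about the geometry?

A: The forecaster expected H1 to sit roughly equally distant from O1 and C6. It expected C9-C5 to be stretched well beyond a normal single bond. The look of the transition state should, in the forecaster's view, be balanced and central.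

B: Then let us see whose numbers we are about to hear.

The RGD1 data set gives the saddle point and the energies: electronic energies at B3LYP-D3/TZVP in the gas phase, each side as the set optimised it, each molecule on its own. Ours, on the set's geometries, are the bond orders (Wiberg, IAO basis) and the IAO charges, at B3LYP-D3(BJ)/def2-SVP. The set assigned the saddle point to this reaction with a trained classifier, and it reports no path followed from it at a DFT level.

A: The reacting atoms form a ring of six atoms at the transition state. For the hydrogen, the optimised structure has a C6-H1 distance of 1.18 Å at the transition state and an H1-O1 distance of 1.52 Å. So H1 sits nearer to C6 than to O1, whereas the forecaster expected roughly equal distances.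

B: On the new bond to hydrogen, the forecast of 1.45 Å for C6-H1 came out 0.27 Å too long. And the carbon side of the ring?

A: There the saddle point shows a C9-C5 distance of 1.94 Å and a C2-C9 distance of 2.12 Å.

B: The forecast of 2.20 Å for C9-C5 came out 0.26 Å too long. Do the bond orders say how the hydrogen pair and the carbon pair compare?

A: For the two forming bonds, the bond order of C2-C9 at the transition state, 0.34, is smaller than that of C6-H1, 0.67. For the two breaking bonds, the bond order of C9-C5 at the transition state, 0.56, is larger than that of H1-O1, 0.21.

B: Those are raw orders. What share of its change has each bond made?

A: On the hydrogen side, C6-H1 has made 69% of its change in bond order at the transition state, and H1-O1 has made 74% of its change in bond order. On the carbon side, C2-C9 has made 35% of its change in bond order, and C9-C5 has made 41% of its change in bond order.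

B: So across the two pairs?

A: At the transition state, C6-H1 is further along than C9-C5, and at the transition state, C2-C9 is less advanced than H1-O1. The two bonds that only change order stand beside this: the calculation finds a bond order of 1.41 for C5-O1 at the transition state and a bond order of 1.21 for C2-C6.

B: And the four main bonds as a group?

A: On average the four forming and breaking bonds stand at 55% of their change in bond order.

B: Regarding the look of the saddle point, the blind forecast that the transition state would be central holds: the transition state is central. Now the energies. What do the two sides give?

A: The balance between the two sides is a reaction energy that comes to -2.6 kcal/mol. For the back reaction there is a reverse barrier above the separate products that comes to 68.0 kcal/mol.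

B: And the forward climb?

A: The data set has a 65.4 kcal/mol barrier above the reactant.

B: As to that height, the blind forecast of 40.0 kcal/mol for the barrier came out 25.4 kcal/mol too low.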